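`O[CH:2]1[O:4]O[C:3]12C[O:7]2`

Note to self, reading the groups off the drawing: a hydroxyl group and a hydrogen on C2, a methylene carbon and an unlabelled ring oxygen on C3: `O[CH:2]1[O:4]O[C:3]12C[O:7]2>>O[CH:2]1[O:7]C[C:3]12O[O:4]2`. The bonds that change in this step: two carbon-oxygen bonds form and two carbon-oxygen bonds break; the members of its class, steps that start from one molecule, drawn from two public data sets and recomputed here, share this pattern. Membership goes by the changing bonds and by which of them share an atom, not by what else the molecule bears; the largest member has 9 non-hydrogen atoms.

The reactant is a spiro compound with C3 as the shared atom. One ring has four members, C2, O4, the unlabelled oxygen and C3, with the two oxygens bonded to each other: a dioxetane. The other ring has three members, C3, the methylene carbon and O7: an epoxide. Between them, the two oxygens O4 and O7 trade carbons. At C2, C2-O4 breaks and C2-O7 forms; at C3, C3-O7 breaks and C3-O4 forms. The ring of reacting atoms at the saddle point has four atoms: C2, O4, C3 and O7. The product is again spiro at C3, with two new rings. The four-membered one, an oxetane, holds C2, O7, the methylene carbon and C3; the three-membered one, a dioxirane, holds C3, O4 and the unlabelled oxygen. C3 now bears O4 and the unlabelled oxygen; C2 bears the hydroxyl oxygen and O7.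

Barriers from the minimum at the reactant end of the path, in electronic energy, in the gas phase, on geometries optimised at B3LYP-D3(BJ)/def2-SVP. This step's barrier reads 70.7 kcal/mol at M06-2X/def2-TZVP and 66.7 kcal/mol at ωB97M-V/def2-TZVP, a move by -4.0 kcal/mol. Among the 127 steps of its class computed alike the median move is -5.4 kcal/mol; between -6.3 kcal/mol and -3.8 kcal/mol lie eight of ten: this step lies inside that span. What carries over to a next step computed alike is the barrier at M06-2X/def2-TZVP plus the class's median, with an allowance of 1.6 kcal/mol, as an estimate of the barrier at ωB97M-V/def2-TZVP: in the class itself that held for eight of ten or more of the steps. If nothing is added, this step's barrier at M06-2X/def2-TZVP is 4.0 kcal/mol off the one at ωB97M-V/def2-TZVP; once the median is added the distance is 1.4 kcal/mol (the sum: 65.3 kcal/mol): within the allowance. This step is one of the 127 steps counted.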